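Let us begin with what the forecaster could see and what it could not: the two structures, the bonds that change, and no number of the calculation. We write the step on the board: `COc1cc(/C=C2\C(=O)c3c[c:3]([O-:4])ccc3O[C@@H]2c2ccc(O)c(OC)c2)ccc1O.[CH3:1][Cl:9]>>COc1cc(/C=C2\C(=O)c3c[c:3]([O:4][CH3:1])ccc3O[C@@H]2c2ccc(O)c(OC)c2)ccc1O.[Cl-:9]`. O4 is the anionic oxygen on ring carbon C3. C1 is the methyl carbon, and it carries Cl9. O4-C1 forms and C1-Cl9 breaks; on the right-hand side O4 carries the methyl group and Cl9 stands alone as chloride. As drawn, from left to right, this step is a displacement of halide from an alkyl halide by an aryloxide.

Now we follow the forecaster's thinking. The forecaster pictured O4 attacking C1 from the side opposite Cl9. The methyl carbon should be the most open target possible. The forecaster expected the large framework to stay remote from O4 and to add nothing at C1. It reasoned that the barrier counts only what remains once the attraction between anion and chloromethane is banked. An aryl oxide should be much softer than a naked hydroxide because its charge spreads into the ring. The forecaster judged that the ketone carbonyl cannot take up that charge directly from its meta position. It concluded that the oxide is a fairly ordinary aryl oxide. The forecaster expected a clearly exothermic step with a central barrier near that of the chloride identity exchange. That exothermic character should place the transition state modestly early. The forecaster expected the carbon-chlorine bond to be stretched and the forming carbon-oxygen bond to remain long.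

Let us turn to the calculation and take the height of the step.

The numbers come from OrbMol v2, a neural network potential that learned from ωB97M-V/def2-TZVPD calculations; only one starting conformer was followed. For everything on our board, energies are given in electronic energy from OrbMol v2 in the gas phase and a barrier is counted from the complex of the two partners, unless something else is named. The calculation lands on a barrier that comes to 13.2 kcal/mol. The blind forecast of 14.5 kcal/mol for the barrier lies 1.3 kcal/mol over the calculated value and counts as a hit.

How are the three reacting atoms arranged around the methyl carbon? The optimised structure has an angle O4-C1-Cl9 of 178° at the transition state. Now take the bond to chlorine, where we read a C1-Cl9 distance of 1.81 Å at the reactant end of the path and a C1-Cl9 distance of 2.22 Å at the transition state. The forecast of 2.15 Å for C1-Cl9 is 0.07 Å shorter than the calculated value and counts as a hit.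

Before we go on, a word on terms: by bond order is meant the Wiberg bond order from GFN2-xTB, by charge the GFN2-xTB charge, on the potential's geometries. Read in this way, the bond to chlorine shows C1-Cl9 with a bond order of 0.52 at the transition state, and the ring bond to oxygen shows C3-O4 with a bond order of 1.30. What about the charge on the two partners? The substrate has given up charge at the transition state, and the chloromethane has taken up charge at the transition state.

One bond remains on the board, the new one to oxygen. Its bond order is given by O4-C1 with a bond order of 0.37 at the transition state. For its length we read an O4-C1 distance of 1.43 Å at the product end of the path and an O4-C1 distance of 2.02 Å at the transition state. The forecast of 1.98 Å for O4-C1 is 0.04 Å shorter than the calculated value and counts as a hit.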